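`C[C@@H:7]1[CH2:2][C:4]([N+](=O)[O-])=[N:1]1>>C/[CH:7]=[N:1]\[C:4]([N+](=O)[O-])=[CH2:2]`

`C[C@@H:7]1[CH2:2][C:4](c2c(F)c(F)c(F)c(F)c2F)=[N:1]1>>C/[CH:7]=[N:1]\[C:4](c1c(F)c(F)c(F)c(F)c1F)=[CH2:2]`

As drawn, from left to right, either reaction is a four-electron ring opening of a 1-azetine.

Notes to self, starting with what stays the same in both reactions: the nitro member and the pentafluorophenyl member share one core and one set of bond changes. Each reactant is a four-membered ring of one nitrogen and three carbons, with one double bond in the ring. Going round it, N1 is double-bonded to C4, C4 is singly bonded to the methylene carbon C2, C2 is bonded to C7, and C7 closes back onto N1. C7 is a stereocentre carrying a methyl group and one hydrogen.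

The bond that breaks is C2-C7, and no bond forms between atoms that were unbonded. As drawn, C2-C4 rises to a double bond, N1-C7 rises to a double bond, and C4-N1 drops to a single bond.

The one changed group sits on C4: a nitro group, bonded through its nitrogen, in the nitro member, and a pentafluorophenyl ring, bonded through a ring carbon, in the pentafluorophenyl member. C4 is not an end of C2-C7, but it is directly bonded to C2, and it is an end of both C2-C4 and C4-N1.

Each product is an open chain running C2, C4, N1, C7. C2 is now a terminal methylene, C4 still carries the group, and C7 is an imine carbon with its methyl group and hydrogen.

A barrier means, for both members, the height above the reactant at its lowest located minimum; one set of geometries, from B3LYP-D3(BJ)/def2-SVP, serves both kinds of energy, and the harmonic frequencies come from there too; all barriers here come from one level, B3LYP-D3(BJ)/def2-SVP, in the gas phase; a gap is called only where it is larger than 1.0 kcal/mol; the free energies are for 298.15 K, each molecule taken as an ideal gas at 1 atm.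

In electronic energy the calculation gives 36.9 kcal/mol for the nitro member and 38.8 kcal/mol for the pentafluorophenyl member; the nitro member's is the lower by 1.9 kcal/mol.

For the nitro member the barrier in free energy is 35.2 kcal/mol, for the pentafluorophenyl member it is 37.1 kcal/mol; the nitro member's is the lower by 1.9 kcal/mol.

With the change of the kind of energy the nitro member's barrier moves by -1.7 kcal/mol and the pentafluorophenyl member's by -1.7 kcal/mol: taken as the pentafluorophenyl member's barrier less the nitro member's, the gap is +1.9 kcal/mol before the change and after, no move to the tenth.

For the 399 pairs counted in this class, which 336 reactions make up, the same change of the kind of energy moves a barrier by 1.6 kcal/mol in the median and a pair's gap by 0.3 kcal/mol, sizes without sign; eight of ten gaps move by 0.7 kcal/mol or less; counted over the 266 pairs whose gap is called in electronic energy: the same order in free energy in 251, the other order in none, too close to call in 15; the count holds this pair too.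

For a further pair of this class, the gap in electronic energy carries over to free energy as it is, within 0.7 kcal/mol in eight cases of ten; a single barrier is another matter: its median move, 1.6 kcal/mol, is at least twice the gap's, 0.3 kcal/mol; these numbers are on the change of the kind of energy alone, not on how true the harmonic treatment is.

Here the gap moves by 0.0 kcal/mol and so lies within the 0.7 kcal/mol that eight of ten keep; the pair's order holds: the nitro member has the lower barrier in electronic energy and in free energy.

How often such an estimate holds was counted on some computed cases of the class; for further cases it may hold less often.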